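I start with the bonds. In `COC(=O)C[N+:5](=[CH2:4])[O-:6].C1CC1[N:3]=[CH2:1]>>COC(=O)C[N:5]1[CH2:4][CH2:1][N:3](C2CC2)[O:6]1`, C4-C1 forms and O6-N3 forms. C4-N5 drops to a single bond, and C1-N3 drops to a single bond. Nothing has to break outright. The formal charges on N5 and O6 are gone in the product as drawn. The ester side chain stays on N5, and the cyclopropyl group stays on N3. The product holds a five-membered ring of N5, C4, C1, N3 and O6.

As drawn, from left to right, this step is a 1,3-dipolar cycloaddition of a nitrone to an imine. This way round is one of two ways in which these two partners could add; calculation alone does not settle which way such partners take in an experiment.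

Now I fix the structures. The saddle point and the minima on both sides were optimised at B3LYP-D3(BJ)/def2-SVP, in the gas phase. At the saddle point the reacting atoms form a ring of five atoms, and the shape is endo: the cyclopropyl group on N3 points to the side of N5. I have three open questions. How high is this saddle point? Where does the product side lie against the separated molecules? How far do these numbers differ from level to level?

Unless something else is named, barriers are counted from the separated molecules and given in electronic energy, in the gas phase, at B3LYP-D3(BJ)/def2-SVP. The calculation finds a barrier that comes to 15.3 kcal/mol in electronic energy above the separated molecules at B3LYP-D3(BJ)/def2-SVP in the gas phase. For the two sides I have a -4.1 kcal/mol reaction energy in electronic energy between the separate, relaxed molecules of the two sides at B3LYP-D3(BJ)/def2-SVP in the gas phase.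

I keep these structures and move on to single points. I begin with B3LYP/def2-SVP. What does it give for the saddle point? I get a barrier that comes to 24.2 kcal/mol in electronic energy above the separated molecules at B3LYP/def2-SVP//B3LYP-D3(BJ)/def2-SVP in the gas phase. The two sides stand at a 4.5 kcal/mol reaction energy in electronic energy between the separate, relaxed molecules of the two sides at B3LYP/def2-SVP//B3LYP-D3(BJ)/def2-SVP in the gas phase. I note the shift straight away. From B3LYP-D3(BJ)/def2-SVP to B3LYP/def2-SVP//B3LYP-D3(BJ)/def2-SVP the barrier, counted from the separated molecules, rises by 8.9 kcal/mol; both barriers are in electronic energy in the gas phase.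

Next I take M06-2X/6-31G(d). Here the saddle point has a barrier that comes to 18.4 kcal/mol in electronic energy above the separated molecules at M06-2X/6-31G(d)//B3LYP-D3(BJ)/def2-SVP in the gas phase. For the two sides this single point yields a -12.5 kcal/mol reaction energy in electronic energy between the separate, relaxed molecules of the two sides at M06-2X/6-31G(d)//B3LYP-D3(BJ)/def2-SVP in the gas phase. Again I write down the shift. From B3LYP-D3(BJ)/def2-SVP to M06-2X/6-31G(d)//B3LYP-D3(BJ)/def2-SVP the barrier, counted from the separated molecules, rises by 3.1 kcal/mol; both barriers are in electronic energy in the gas phase.

One level remains, M06-2X/6-311+G(d,p). Same structures, same questions. I find a barrier that comes to 22.6 kcal/mol in electronic energy above the separated molecules at M06-2X/6-311+G(d,p)//B3LYP-D3(BJ)/def2-SVP in the gas phase. The two sides come out with a -6.4 kcal/mol reaction energy in electronic energy between the separate, relaxed molecules of the two sides at M06-2X/6-311+G(d,p)//B3LYP-D3(BJ)/def2-SVP in the gas phase. The shift closes my list. From B3LYP-D3(BJ)/def2-SVP to M06-2X/6-311+G(d,p)//B3LYP-D3(BJ)/def2-SVP the barrier, counted from the separated molecules, rises by 7.3 kcal/mol; both barriers are in electronic energy in the gas phase.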